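`CC(C)[C:3](=O)[O:2]/[CH:9]=[CH:7]\[CH:6]=[N:1]\C`

Let me look at what sits where. An isopropyl group stands on the carbonyl carbon C3. C3 is bound to O2, and O2 is bound to C9. A methyl group stands on N1, and N1 is double-bonded to C6. The chain C6, C7, C9 links the two ends. Here is the step: `CC(C)[C:3](=O)[O:2]/[CH:9]=[CH:7]\[CH:6]=[N:1]\C>>CC(C)[C:3](=O)[N:1](C)/[CH:6]=[CH:7]\[CH:9]=[O:2]`.

I read the changes off the drawing. N1-C3 forms. O2-C3 breaks. N1-C6 drops to a single bond, and C6-C7 rises to a double bond. C7-C9 drops to a single bond, and C9-O2 rises to a double bond. The step drawn here, read from left to right, is a 1,5-shift of an acyl group from oxygen to nitrogen.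

How high should the climb be? The forecaster reasoned that a cyclic transition state would be geometrically comfortable. It thought the imine nitrogen a reasonable nucleophile toward the ester carbonyl. The leaving oxygen should find stabilization in becoming an aldehyde carbonyl.

And where should the step end? The forecaster reasoned that an ester and an imine would give way to an amide and an aldehyde. It judged amide conjugation to be worth more than ester conjugation. It judged a carbon-oxygen double bond to be stronger than a carbon-nitrogen double bond. The forecaster concluded that the step would run clearly downhill.

Now I need a height. Barriers are counted from the reactant at its lowest located minimum; unless something else is named they are given in electronic energy, in the gas phase, at ωB97M-V/def2-TZVP//B3LYP-D3(BJ)/def2-SVP. The calculation finds a barrier of 14.5 kcal/mol in electronic energy above the reactant at its lowest located minimum at ωB97M-V/def2-TZVP//B3LYP-D3(BJ)/def2-SVP in the gas phase. The blind forecast of 23.0 kcal/mol for the barrier in electronic energy above the reactant at its lowest located minimum at ωB97M-V/def2-TZVP//B3LYP-D3(BJ)/def2-SVP in the gas phase came out 8.5 kcal/mol too high.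

I keep the geometries and swap the method. On the geometries optimised at B3LYP-D3(BJ)/def2-SVP, the saddle point's and those of the minima on both sides, the barrier in electronic energy above the reactant at its lowest located minimum in the gas phase comes to 11.7 kcal/mol at B3LYP-D3(BJ)/def2-SVP, 15.5 kcal/mol at M06-2X/def2-TZVP, 13.9 kcal/mol at ωB97X-D/6-311+G(d,p) and 14.5 kcal/mol at ωB97M-V/def2-TZVP. One shift at a time. Going from B3LYP-D3(BJ)/def2-SVP to M06-2X/def2-TZVP//B3LYP-D3(BJ)/def2-SVP, in electronic energy in the gas phase, raises the barrier, counted from the reactant at its lowest located minimum, by 3.8 kcal/mol. Next, going from B3LYP-D3(BJ)/def2-SVP to ωB97X-D/6-311+G(d,p)//B3LYP-D3(BJ)/def2-SVP, in electronic energy in the gas phase, raises the barrier, counted from the reactant at its lowest located minimum, by 2.2 kcal/mol.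

Where does the step lead? The path ends on a reaction energy in electronic energy between the minima at the two ends of the path at ωB97M-V/def2-TZVP//B3LYP-D3(BJ)/def2-SVP in the gas phase that comes to -5.1 kcal/mol. I also note a reaction energy in electronic energy between the minima at the two ends of the path at B3LYP-D3(BJ)/def2-SVP in the gas phase that comes to -7.1 kcal/mol. I add a reaction energy in electronic energy between the separate, relaxed molecules of the two sides at ωB97M-V/def2-TZVP//B3LYP-D3(BJ)/def2-SVP in the gas phase that comes to -3.8 kcal/mol. The blind forecast of -12.0 kcal/mol for the reaction energy in electronic energy between the separate, relaxed molecules of the two sides at ωB97M-V/def2-TZVP//B3LYP-D3(BJ)/def2-SVP in the gas phase came out 8.2 kcal/mol too low.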